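In `C[C:9]1=[C:8](OC(F)(F)F)[CH2:4][C:6](=O)[O:7][CH2:3]1>>C[C:9]([C:8](OC(F)(F)F)=[CH2:4])=[CH2:3].O=[C:6]=[O:7]`, the bonds to be broken are C4-C6 and C3-O7, and the bonds to be made are the double bonds C4-C8, C9-C3 and O7-C6. The step drawn here, read from left to right, is a retro-hetero-Diels-Alder loss of carbon dioxide from a 3,6-dihydro-2-pyranone to a diene. The reactant `C[C:9]1=[C:8](OC(F)(F)F)[CH2:4][C:6](=O)[O:7][CH2:3]1` is a six-membered ring of C3, O7, C6, C4, C8 and C9, with O7 as its one ring oxygen. C6 is the carbonyl carbon of the ring ester, bonded to O7, to C4 and to an oxygen outside the ring. C4 and C3 are the two ring methylene carbons: C4 stands between C6 and C8, and C3 stands between O7 and C9. The ring double bond joins C8 and C9, with the trifluoromethoxy group on C8 and a methyl group on C9. The product side holds two separate open molecules. The diene `[CH2:3]=[C:9](C)[C:8](=[CH2:4])OC(F)(F)F` has the carbon chain C3, C9, C8, C4, with methylene ends at C3 and C4, and C8-C9 drops to a single bond at its centre. Carbon dioxide `O=[C:6]=[O:7]` consists of C6, O7 and the carbonyl oxygen of the reactant. Electronic energies in the gas phase are used throughout; one set of geometries, optimised at B3LYP-D3(BJ)/def2-SVP, serves both levels; by reaction energy is meant the difference between the separate, relaxed molecules of the two sides. At B3LYP-D3(BJ)/def2-SVP this step's reaction energy is 2.8 kcal/mol; at B3LYP-D3(BJ)/def2-TZVP it is -3.6 kcal/mol: the reaction energy shifts by -6.4 kcal/mol; so the reaction energy changes sign with the level. Among the 492 steps counted for this class, the shift has a median of -6.4 kcal/mol, eight of ten from -7.1 kcal/mol to -5.9 kcal/mol; this step, one of those counted, lies inside that span. As to a further step of the class, the reaction energy at B3LYP-D3(BJ)/def2-TZVP is estimated as the one at B3LYP-D3(BJ)/def2-SVP less 6.4 kcal/mol, with a margin of 0.7 kcal/mol, as far as that span reaches from the median; that margin is on the change of level alone. On this step 2.8 kcal/mol less 6.4 kcal/mol gives -3.6 kcal/mol, which is the value computed at B3LYP-D3(BJ)/def2-TZVP to the tenth.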